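In the first partner, bromonitrile oxide, `Br[C:3]#[N+:7][O-:4]`, a bromine atom sits directly on C3. C3 is joined by a triple bond to N7, and N7 carries O4; the formal positive charge stands on N7 and the formal negative charge on O4. C3 bears nothing else, so the molecule is a linear chain of bromine, carbon, nitrogen and oxygen as drawn. In the second partner, allyl methyl ether, `COC[CH:6]=[CH2:8]`, the double bond runs between C6 and C8. C8 is a terminal methylene end, while C6 bears one hydrogen and a methoxymethyl group, whose ether oxygen stands two bonds from C6 and carries a methyl group. The whole step is drawn as `Br[C:3]#[N+:7][O-:4].COC[CH:6]=[CH2:8]>>COC[C@H:6]1[O:4][N:7]=[C:3](Br)[CH2:8]1`. The step drawn here, read from left to right, is a 1,3-dipolar cycloaddition of a nitrile oxide to an alkene.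

Two bonds form, and each joins one partner to the other: C3-C8 and O4-C6. The carbon end of the nitrile oxide meets the methylene end of the alkene, and the oxygen end meets C6, the alkene carbon that carries the substituent. In the same step C8-C6 drops to a single bond and C3-N7 drops to a double bond. At the saddle point the reacting atoms C3, N7, O4, C6 and C8 form a ring of five atoms. The ether oxygen and its methyl group stand outside the bonds that change. New in `COC[C@H:6]1[O:4][N:7]=[C:3](Br)[CH2:8]1` is a five-membered ring free of formal charges, in which C3 bears the bromine atom and C6, a stereocentre as drawn, bears the methoxymethyl group, a hydrogen and O4.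

Geometries from B3LYP-D3(BJ)/def2-SVP; on them electronic energies in the gas phase, barriers from the separated molecules. 5.2 kcal/mol at B3LYP-D3(BJ)/def2-SVP, 6.7 kcal/mol at B3LYP-D3(BJ)/def2-TZVP: this step's barrier moves by +1.5 kcal/mol between the two. Over 1,453 steps of the class, computed alike, that change has a median of +2.9 kcal/mol; its middle eight tenths run from +2.1 kcal/mol to +4.0 kcal/mol: this step lies under the lower end of that span. The barrier at B3LYP-D3(BJ)/def2-SVP with the class's median added came within 1.1 kcal/mol of the barrier at B3LYP-D3(BJ)/def2-TZVP in eight of ten or more of these steps: allow for as much on a next step of the class. Tried on this step: 8.1 kcal/mol expected, 6.7 kcal/mol found at B3LYP-D3(BJ)/def2-TZVP: off by 1.4 kcal/mol, outside the allowance.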